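The ring of atoms in which the bonds change comes out of this reaction: `CC(=O)O/[CH:3]=[CH:1]/[CH:4]=[CH2:9].C[C:8](C(=O)C(F)(F)F)=[CH2:2]>>CC(=O)O[C@@H:3]1[CH:1]=[CH:4][CH2:9][C@:8](C)(C(=O)C(F)(F)F)[CH2:2]1`. C3 carries the acetoxy group at one end of the four-carbon chain C3, C1, C4, C9. C8 carries the methyl group and the trifluoroacetyl group, and its double bond runs to the methylene end C2. As drawn, from left to right, this step is a Diels-Alder reaction.

Which bonds have to change on the way from left to right? C9-C8 forms, and C3-C2 forms. C4-C1 rises to a double bond. C9-C4 drops to a single bond, C1-C3 drops to a single bond, and C8-C2 drops to a single bond. The product is a ring of six carbons with one double bond left in it. At the saddle point the reacting atoms C3, C1, C4, C9, C8 and C2 form a ring of six atoms, and its shape is endo, with the carbonyl of the trifluoroacetyl group s-cis to the C8-C2 double bond.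

Where do the structures of this step come from? The saddle point and the minima on both sides were optimised at B3LYP-D3(BJ)/def2-SVP in the gas phase, and each of the other levels is a single point on those geometries. That leaves three open questions: what does each change of level do to the barrier, how high is the barrier at each level, and what is the reaction energy at each? What follows is electronic energy at B3LYP-D3(BJ)/def2-SVP in the gas phase, with each barrier counted from the separated molecules, wherever nothing else is named.

What does leaving the level of the optimisation do to the barrier? For the first single point, in electronic energy in the gas phase, the change from B3LYP-D3(BJ)/def2-SVP to M06-2X/6-31G(d)//B3LYP-D3(BJ)/def2-SVP raises the barrier, counted from the separated molecules, by 2.7 kcal/mol. For the second single point, in electronic energy in the gas phase, the change from B3LYP-D3(BJ)/def2-SVP to M06-2X/6-311+G(d,p)//B3LYP-D3(BJ)/def2-SVP raises the barrier, counted from the separated molecules, by 4.5 kcal/mol. For the third single point, in electronic energy in the gas phase, the change from B3LYP-D3(BJ)/def2-SVP to ωB97X-D/def2-SVP//B3LYP-D3(BJ)/def2-SVP raises the barrier, counted from the separated molecules, by 3.8 kcal/mol.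

How high, then, are the barriers themselves? The calculation starts from a 7.9 kcal/mol barrier at B3LYP-D3(BJ)/def2-SVP in the gas phase, in electronic energy, above the separated molecules. The first single point gives a 10.6 kcal/mol barrier at M06-2X/6-31G(d)//B3LYP-D3(BJ)/def2-SVP in the gas phase, in electronic energy, above the separated molecules. The second one comes out with a 12.4 kcal/mol barrier at M06-2X/6-311+G(d,p)//B3LYP-D3(BJ)/def2-SVP in the gas phase, in electronic energy, above the separated molecules. The third one has an 11.7 kcal/mol barrier at ωB97X-D/def2-SVP//B3LYP-D3(BJ)/def2-SVP in the gas phase, in electronic energy, above the separated molecules.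

And the energy between the two sides of the reaction? The optimised structures give a -43.2 kcal/mol reaction energy at B3LYP-D3(BJ)/def2-SVP in the gas phase, in electronic energy, between the separate, relaxed molecules of the two sides. The first single point gives a -49.4 kcal/mol reaction energy at M06-2X/6-31G(d)//B3LYP-D3(BJ)/def2-SVP in the gas phase, in electronic energy, between the separate, relaxed molecules of the two sides. The second one comes out with a -44.9 kcal/mol reaction energy at M06-2X/6-311+G(d,p)//B3LYP-D3(BJ)/def2-SVP in the gas phase, in electronic energy, between the separate, relaxed molecules of the two sides. The third one has a -51.1 kcal/mol reaction energy at ωB97X-D/def2-SVP//B3LYP-D3(BJ)/def2-SVP in the gas phase, in electronic energy, between the separate, relaxed molecules of the two sides.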